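What happens to the atoms in `C=C[C:5]#[N+:6][O-:4].CC[C:9]#[C:1]C>>C=C[c:5]1[n:6][o:4][c:9](CC)[c:1]1C`, and what can be said about its barrier?

Start with what sits at the reacting atoms. In `C=C[C:5]#[N+:6][O-:4]` a vinyl group stands on C5, which is triply bonded to N6, and N6 is bonded to O4; N6 carries the positive formal charge and O4 the negative one. In `C[C:1]#[C:9]CC` the triple bond joins C1 and C9: C1 carries a methyl group, C9 carries an ethyl group, and neither of these two carbons bears a hydrogen.

As drawn, from left to right, this step is a 1,3-dipolar cycloaddition of a nitrile oxide to an alkyne.

Two bonds form: C5-C1 joins the nitrile carbon to the methyl-bearing alkyne carbon, and O4-C9 joins the oxygen to the ethyl-bearing alkyne carbon. The product `C=C[c:5]1[n:6][o:4][c:9](CC)[c:1]1C` is an isoxazole, a ring of five atoms running C5, N6, O4, C9, C1, with no formal charge on N6 or O4. C5-N6 and C1-C9, both triple in the reactants, stand as ring bonds in it.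

One level serves throughout, B3LYP-D3(BJ)/def2-SVP, and the energies are electronic; as its zero a barrier has the separated molecules; the structures are the gas-phase ones throughout, and a solvent model is laid on them in single-point calculations. The barrier of this step is 13.4 kcal/mol in the gas phase, 15.3 kcal/mol in a conductor-like polarizable continuum model of acetonitrile, and the shift is +1.9 kcal/mol. With 285 steps of this class counted, this change of medium moves the barrier by +2.0 kcal/mol in the median; +1.1 kcal/mol to +2.9 kcal/mol covers eight of ten steps; this step belongs to those counted and lies within that span. For a further step that belongs to this class, add 2.0 kcal/mol to the value in the gas phase, and the result estimates that step's barrier in the conductor-like model of acetonitrile; the margin that goes with the estimate is 0.9 kcal/mol (so far does the span reach from its median); the margin is as wide as the shift scatters in the class and says nothing of a model's accuracy. This step's barrier by the rule is 13.4 kcal/mol plus 2.0 kcal/mol, which is 15.4 kcal/mol, and the calculation in the conductor-like model of acetonitrile has 15.3 kcal/mol, a distance of 0.1 kcal/mol, inside the margin; without the 2.0 kcal/mol of the rule the gap is 1.9 kcal/mol.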